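In the drawing `O=c1o[cH:8][cH:9][c:6](-c2ccccc2)[cH:5]1.[CH:3]#[CH:7]>>O=C1O[C@@H:8]2[CH:9]=[C:6](c3ccccc3)[C@H:5]1[CH:3]=[CH:7]2`, C5 sits right next to the carbonyl carbon of the lactone, C8 sits on the ring oxygen, and the phenyl group stands on C6, beside C5. C9 lies between C6 and C8 and carries only hydrogen. C3 and C7 of the alkyne carry nothing but hydrogen either. Two bonds form, C5-C3 and C8-C7, and these tie the alkyne across the ring. In the product the lactone remains as a bridge between C5 and C8, with double bonds drawn at C6-C9 and C3-C7.

The step drawn here, read from left to right, is a Diels-Alder reaction of a 2-pyrone with an alkyne.

From these structures one would expect a hard step. The forecaster pictured the ring as a poor diene. The forecaster reasoned that its cyclic delocalization would be lost entirely in the adduct, and that this loss would push the barrier above that of a simple open-chain diene. With no electron-withdrawing substituent on the alkyne, polarization should give scant help to the climb. On the energy of the whole step, the forecaster reasoned that trading pi bonds for two new sigma bonds would pay well. It also reasoned that the lost delocalization and an ester forced out of its preferred planarity would take back part of that gain, but it was mistaken about the ester, which the bicyclic frame holds essentially planar. The step should then run clearly downhill, though less so than for an open-chain diene.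

So how high is the climb? For the numbers, what follows is electronic energy at ωB97M-V/def2-TZVP on geometries from B3LYP-D3(BJ)/def2-SVP in the gas phase wherever nothing else is named, with each barrier counted from the separated molecules. The calculation gives a barrier of 23.1 kcal/mol in electronic energy above the separated molecules at ωB97M-V/def2-TZVP//B3LYP-D3(BJ)/def2-SVP in the gas phase. The blind forecast of 30.0 kcal/mol for the barrier in electronic energy above the separated molecules at ωB97M-V/def2-TZVP//B3LYP-D3(BJ)/def2-SVP in the gas phase came out 6.9 kcal/mol too high.

The same saddle point can be quoted in other kinds of energy. The first step along that ladder brings a barrier of 24.1 kcal/mol in electronic energy with zero-point energy above the separated molecules at ωB97M-V/def2-TZVP//B3LYP-D3(BJ)/def2-SVP in the gas phase. Next comes a barrier of 23.2 kcal/mol in enthalpy above the separated molecules at ωB97M-V/def2-TZVP//B3LYP-D3(BJ)/def2-SVP in the gas phase. The thermal correction then leads to a barrier of 34.6 kcal/mol in free energy (harmonic, 1 atm) above the separated molecules at ωB97M-V/def2-TZVP//B3LYP-D3(BJ)/def2-SVP in the gas phase.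

The treatment of low modes after Grimme gives each vibration an entropy between that of a harmonic oscillator and that of a free rotor, closer to the rotor the softer the vibration, while zero-point energy and enthalpy stay harmonic. That treatment yields a barrier of 34.8 kcal/mol in free energy (low modes after Grimme, 1 atm) above the separated molecules at ωB97M-V/def2-TZVP//B3LYP-D3(BJ)/def2-SVP in the gas phase. A change of standard state brings a barrier of 32.7 kcal/mol in free energy (harmonic, 1 M) above the separated molecules at ωB97M-V/def2-TZVP//B3LYP-D3(BJ)/def2-SVP in the gas phase. Beside it stands a barrier of 32.9 kcal/mol in free energy (low modes after Grimme, 1 M) above the separated molecules at ωB97M-V/def2-TZVP//B3LYP-D3(BJ)/def2-SVP in the gas phase.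

Now the same geometries under other methods. With the saddle point and the minima on both sides kept as optimised at B3LYP-D3(BJ)/def2-SVP, the barrier in electronic energy above the separated molecules in the gas phase comes to 18.9 kcal/mol at B3LYP-D3(BJ)/def2-SVP, 18.1 kcal/mol at B3LYP-D3(BJ)/6-31G(d), 23.1 kcal/mol at M06-2X/def2-TZVP and 23.1 kcal/mol at ωB97M-V/def2-TZVP. Set against the method that made the geometries, in electronic energy in the gas phase, the change from B3LYP-D3(BJ)/def2-SVP to B3LYP-D3(BJ)/6-31G(d)//B3LYP-D3(BJ)/def2-SVP moves the barrier, counted from the separated molecules, by 0.8 kcal/mol, which counts as about the same. Then, in electronic energy in the gas phase, the change from B3LYP-D3(BJ)/def2-SVP to M06-2X/def2-TZVP//B3LYP-D3(BJ)/def2-SVP raises the barrier, counted from the separated molecules, by 4.2 kcal/mol.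

Solvent is the last thing to vary, and four continuum treatments are on hand. First, going from the gas phase to a conductor-like polarizable continuum model of acetonitrile at B3LYP-D3(BJ)/def2-SVP, in electronic energy, moves the barrier, counted from the separated molecules, by 0.9 kcal/mol, which counts as about the same. Second, going from the gas phase to the SMD (solvation model based on density) continuum model of acetonitrile at B3LYP-D3(BJ)/def2-SVP, in electronic energy, moves the barrier, counted from the separated molecules, by 0.1 kcal/mol, which counts as about the same. Third, going from the gas phase to a conductor-like polarizable continuum model of toluene at B3LYP-D3(BJ)/def2-SVP, in electronic energy, moves the barrier, counted from the separated molecules, by 0.5 kcal/mol, which counts as about the same. Fourth, going from the gas phase to the SMD (solvation model based on density) continuum model of toluene at B3LYP-D3(BJ)/def2-SVP, in electronic energy, moves the barrier, counted from the separated molecules, by 0.2 kcal/mol, which counts as about the same.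

That leaves the product, `O=C1O[C@H]2C=C[C@@H]1C(c1ccccc1)=C2`. The step shows a reaction energy of -34.3 kcal/mol in electronic energy between the minima at the two ends of the path at B3LYP-D3(BJ)/def2-SVP in the gas phase. It reaches a reaction energy of -36.0 kcal/mol in electronic energy between the minima at the two ends of the path at ωB97M-V/def2-TZVP//B3LYP-D3(BJ)/def2-SVP in the gas phase. It closes with a reaction energy of -40.1 kcal/mol in electronic energy between the separate, relaxed molecules of the two sides at ωB97M-V/def2-TZVP//B3LYP-D3(BJ)/def2-SVP in the gas phase. The blind forecast of -27.0 kcal/mol for the reaction energy in electronic energy between the separate, relaxed molecules of the two sides at ωB97M-V/def2-TZVP//B3LYP-D3(BJ)/def2-SVP in the gas phase came out 13.1 kcal/mol too high.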